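Look first at the two reactions as drawn. Here is the cyclopropyl member: `C/[N+:5]([O-:1])=[CH:8]/C1CC1.C[C:6](C(=O)C(F)(F)F)=[CH2:2]>>C[N:5]1[O:1][CH2:2][C@:6](C)(C(=O)C(F)(F)F)[C@H:8]1C1CC1`. And here is the ethyl member: `CC/[CH:8]=[N+:5](/C)[O-:1].C[C:6](C(=O)C(F)(F)F)=[CH2:2]>>CC[C@@H:8]1[N:5](C)[O:1][CH2:2][C@@:6]1(C)C(=O)C(F)(F)F`. You will see the same alkene in both, `[CH2:2]=[C:6](C)C(=O)C(F)(F)F`, where C6 carries a methyl group and a trifluoroacetyl group and C2 is a bare methylene end. Which bonds must form? C8-C6 and O1-C2, and the product holds a ring of five atoms: N5, O1, C2, C6 and C8.

What differs between the two? One group, the one on C8: a cyclopropyl ring in one member, an ethyl chain in the other. So the change sits directly on an atom that forms a new bond.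

What would you guess from the structures alone? The forecaster reasoned that partial positive character would build at C8 at the transition state. It thought a cyclopropyl ring could stabilize that character through its bent bonds, while an ethyl group would offer only ordinary alkyl donation. The forecaster concluded that the cyclopropyl member should have the lower barrier. It expected no large gap between two small saturated groups.

The level is ωB97M-V/def2-TZVP//B3LYP-D3(BJ)/def2-SVP in the gas phase, the energies are given in electronic energy and a barrier is counted from the separated molecules, unless something else is named. The blind forecast that the cyclopropyl member would have the lower barrier holds: the barrier in electronic energy above the separated molecules at ωB97M-V/def2-TZVP//B3LYP-D3(BJ)/def2-SVP in the gas phase for the cyclopropyl member, 4.3 kcal/mol, is lower than that for the ethyl member, 6.3 kcal/mol. As to the size of the gap, the blind forecast of 1.3 kcal/mol for the gap by which the cyclopropyl member would lie below the other, both barriers taken in electronic energy above the separated molecules at ωB97M-V/def2-TZVP//B3LYP-D3(BJ)/def2-SVP in the gas phase, came out 0.7 kcal/mol too small, which counts as a hit. Read from one member to the other, the barrier in electronic energy above the separated molecules at ωB97M-V/def2-TZVP//B3LYP-D3(BJ)/def2-SVP in the gas phase of the cyclopropyl member lies 2.0 kcal/mol below that of the ethyl member.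

Now, what do the two transition states look like? By bond order is meant the Wiberg bond order in the IAO basis, by charge the IAO charge, at B3LYP-D3(BJ)/def2-SVP. Take C8-C6, the new bond at the carbon with the changed group, and set O1-C2 beside it. O1-C2 is further along than C8-C6 at the transition state of the cyclopropyl member, and at the transition state of the ethyl member, O1-C2 is further along than C8-C6. What about the overall progress of those two bonds, and the reacting atoms? The two members are about the same in the mean share of their change in bond order that the two forming bonds have made, the charge on C8, the charge on O1, the charge on C6 and the charge on C2, all at the transition state.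

How evenly do the two forming bonds change? The synchronicity at the transition state of the cyclopropyl member, 0.45, is smaller than that at the transition state of the ethyl member, 0.51. Where on the path does each saddle point stand? The transition state is central in both members. And where does the step end? The reaction energy in electronic energy between the separate, relaxed molecules of the two sides at ωB97M-V/def2-TZVP//B3LYP-D3(BJ)/def2-SVP in the gas phase for the cyclopropyl member, -30.5 kcal/mol, is lower than that for the ethyl member, -26.5 kcal/mol.

Finally, what do you see at the level used for the geometries? The barrier in electronic energy above the separated molecules at B3LYP-D3(BJ)/def2-SVP in the gas phase for the ethyl member, 1.4 kcal/mol, is higher than that for the cyclopropyl member, -0.9 kcal/mol.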